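`Br[C:9]#[N+:2][O-:5].CC[C:1](C=O)=[CH2:8]`

Two bonds have to be made: C9-C8 forms between the bromine-bearing carbon of `Br[C:9]#[N+:2][O-:5]` and the methylene end of `CC[C:1](C=O)=[CH2:8]`, and O5-C1 forms between the terminal oxygen and the alkene carbon that carries the ethyl and the formyl group. No bond is broken outright. In the drawn structures the triple bond C9-N2 drops to a double bond, and the double bond C8-C1 drops to a single bond. The product `CC[C@@:1]1(C=O)[O:5][N:2]=[C:9](Br)[CH2:8]1` contains a ring of five atoms, in which C1 has become a stereocentre bonded to O5, C8, the ethyl group and the formyl group.

At the saddle point the reacting atoms C9, N2, O5, C1 and C8 form a ring of five atoms, and the carbonyl of the formyl group is s-cis to the reacting double bond C8-C1. The saddle point and the minima on both sides were optimised at B3LYP-D3(BJ)/def2-SVP in the gas phase; every other level named below is a single point on those geometries.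

How high is the barrier of this step, and how does the number differ with the level named beside it? For the convention, energies are given in electronic energy at B3LYP-D3(BJ)/def2-SVP in the gas phase, unless something else is named, and a barrier is counted from the separated molecules. At the geometry's own level the calculation yields a barrier in electronic energy above the separated molecules at B3LYP-D3(BJ)/def2-SVP in the gas phase that comes to 4.2 kcal/mol. With the dispersion term left out of the level's name, the computed value is a barrier in electronic energy above the separated molecules at B3LYP/def2-SVP//B3LYP-D3(BJ)/def2-SVP in the gas phase that comes to 10.8 kcal/mol. Another basis set gives a barrier in electronic energy above the separated molecules at B3LYP/6-31G(d)//B3LYP-D3(BJ)/def2-SVP in the gas phase that comes to 8.6 kcal/mol. Next stands a barrier in electronic energy above the separated molecules at PBE0-D3(BJ)/def2-SVP//B3LYP-D3(BJ)/def2-SVP in the gas phase that comes to 5.2 kcal/mol. The two remaining levels share a basis set. One of them returns a barrier in electronic energy above the separated molecules at M06-2X/def2-TZVP//B3LYP-D3(BJ)/def2-SVP in the gas phase that comes to 12.5 kcal/mol, and the other a barrier in electronic energy above the separated molecules at ωB97X-D/def2-TZVP//B3LYP-D3(BJ)/def2-SVP in the gas phase that comes to 11.3 kcal/mol.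

What lies on the product side? The geometry's own level has a reaction energy in electronic energy between the separate, relaxed molecules of the two sides at B3LYP-D3(BJ)/def2-SVP in the gas phase that comes to -48.0 kcal/mol. The single points then supply a reaction energy in electronic energy between the separate, relaxed molecules of the two sides at B3LYP/def2-SVP//B3LYP-D3(BJ)/def2-SVP in the gas phase that comes to -41.4 kcal/mol and a reaction energy in electronic energy between the separate, relaxed molecules of the two sides at B3LYP/6-31G(d)//B3LYP-D3(BJ)/def2-SVP in the gas phase that comes to -47.0 kcal/mol. For the next level the result is a reaction energy in electronic energy between the separate, relaxed molecules of the two sides at PBE0-D3(BJ)/def2-SVP//B3LYP-D3(BJ)/def2-SVP in the gas phase that comes to -54.3 kcal/mol. The last pair contributes a reaction energy in electronic energy between the separate, relaxed molecules of the two sides at M06-2X/def2-TZVP//B3LYP-D3(BJ)/def2-SVP in the gas phase that comes to -51.2 kcal/mol and a reaction energy in electronic energy between the separate, relaxed molecules of the two sides at ωB97X-D/def2-TZVP//B3LYP-D3(BJ)/def2-SVP in the gas phase that comes to -50.3 kcal/mol.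

There remain the shifts of the barrier, taken in the same order of levels. Set against B3LYP-D3(BJ)/def2-SVP, B3LYP/def2-SVP//B3LYP-D3(BJ)/def2-SVP raises the barrier, counted from the separated molecules, by 6.5 kcal/mol, both in electronic energy in the gas phase. Set against B3LYP-D3(BJ)/def2-SVP, B3LYP/6-31G(d)//B3LYP-D3(BJ)/def2-SVP raises the barrier, counted from the separated molecules, by 4.4 kcal/mol, both in electronic energy in the gas phase. Set against B3LYP-D3(BJ)/def2-SVP, PBE0-D3(BJ)/def2-SVP//B3LYP-D3(BJ)/def2-SVP moves the barrier, counted from the separated molecules, by 0.9 kcal/mol, which counts as about the same, both in electronic energy in the gas phase. Set against B3LYP-D3(BJ)/def2-SVP, M06-2X/def2-TZVP//B3LYP-D3(BJ)/def2-SVP raises the barrier, counted from the separated molecules, by 8.2 kcal/mol, both in electronic energy in the gas phase. Set against B3LYP-D3(BJ)/def2-SVP, ωB97X-D/def2-TZVP//B3LYP-D3(BJ)/def2-SVP raises the barrier, counted from the separated molecules, by 7.1 kcal/mol, both in electronic energy in the gas phase.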